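Read from the labelled structures of `c1coc(/[C:1](=[CH:2]\COC[CH:3]=[CH2:6])[CH:4]=[CH2:5])c1>>c1coc([C:1]2=[CH:4][CH2:5][CH2:6][C@H:3]3COC[C@@H:2]32)c1`, C1 carries a furan ring, joined through the ring carbon next to the oxygen, and C1 also stands between two carbon-carbon double bonds, C2-C1 and, on the far side of the single bond to C4, C4-C5. C2 carries a methylene group, then an ether oxygen, then a second methylene group, and this chain ends at C3. C3 is doubly bonded to the terminal carbon C6. C2-C3 and C5-C6 are the two bonds that form. C1-C4 rises to a double bond, while C2-C1, C4-C5 and C3-C6 each drop to a single bond. The product as drawn holds a six-membered carbocycle fused to a five-membered ring that contains the oxygen. As drawn, from left to right, this step is an intramolecular Diels-Alder reaction.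

The saddle point of this step has a trans ring fusion. How high does it stand? Which kind of energy is meant by that height, and from which starting point is it counted?

The setting, unless another is named: electronic energy, ωB97M-V/def2-TZVP//B3LYP-D3(BJ)/def2-SVP, the gas phase, with a barrier measured from the reactant at its lowest located minimum. For this step the calculation gives a barrier of 24.8 kcal/mol in electronic energy above the reactant at its lowest located minimum at ωB97M-V/def2-TZVP//B3LYP-D3(BJ)/def2-SVP in the gas phase. The list of energies continues with a barrier of 25.1 kcal/mol in electronic energy with zero-point energy above the reactant at its lowest located minimum at ωB97M-V/def2-TZVP//B3LYP-D3(BJ)/def2-SVP in the gas phase. Next comes a barrier of 24.0 kcal/mol in enthalpy above the reactant at its lowest located minimum at ωB97M-V/def2-TZVP//B3LYP-D3(BJ)/def2-SVP in the gas phase. The harmonic vibrations then yield a barrier of 27.2 kcal/mol in free energy (harmonic, 1 atm) above the reactant at its lowest located minimum at ωB97M-V/def2-TZVP//B3LYP-D3(BJ)/def2-SVP in the gas phase.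

The treatment of low modes after Grimme gives each vibration an entropy between that of a harmonic oscillator and that of a free rotor, closer to the rotor the softer the vibration, and it keeps zero-point energy and enthalpy harmonic. This treatment yields a barrier of 26.5 kcal/mol in free energy (low modes after Grimme, 1 atm) above the reactant at its lowest located minimum at ωB97M-V/def2-TZVP//B3LYP-D3(BJ)/def2-SVP in the gas phase. Counted as a shift, at B3LYP-D3(BJ)/def2-SVP in the gas phase, free energy (low modes after Grimme, 1 atm) in place of electronic energy raises the barrier, counted from the reactant at its lowest located minimum, by 1.7 kcal/mol.

The standard state is the remaining entry. With harmonic vibrations the calculation arrives at a barrier of 27.2 kcal/mol in free energy (harmonic, 1 M) above the reactant at its lowest located minimum at ωB97M-V/def2-TZVP//B3LYP-D3(BJ)/def2-SVP in the gas phase. With the low-mode treatment it arrives at a barrier of 26.5 kcal/mol in free energy (low modes after Grimme, 1 M) above the reactant at its lowest located minimum at ωB97M-V/def2-TZVP//B3LYP-D3(BJ)/def2-SVP in the gas phase.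

One molecule reacts here, with no separate partners. From where, then, is the barrier counted? All the barriers so far share one starting point, and the path offers a second. That second starting point delivers a barrier of 23.8 kcal/mol in electronic energy above the minimum at the reactant end of the path at ωB97M-V/def2-TZVP//B3LYP-D3(BJ)/def2-SVP in the gas phase.

The path ends at the product. The step shows a reaction energy that comes to -40.6 kcal/mol in electronic energy between the minima at the two ends of the path at ωB97M-V/def2-TZVP//B3LYP-D3(BJ)/def2-SVP in the gas phase. The calculation also shows a reaction energy that comes to -39.3 kcal/mol in electronic energy between the minima at the two ends of the path at B3LYP-D3(BJ)/def2-SVP in the gas phase.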